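`Clc1cccc([N:6]=[N+:8]=[N-:7])c1.N#C[C:3](C#N)=[CH2:4]>>N#C[C:3]1(C#N)[N:7]=[N:8][N:6](c2cccc(Cl)c2)[CH2:4]1`

`C[Si](C)(C)[N:6]=[N+:8]=[N-:7].N#C[C:3](C#N)=[CH2:4]>>C[Si](C)(C)[N:6]1[N:8]=[N:7][C:3](C#N)(C#N)[CH2:4]1`

The two reactions drawn here belong to one class: read from left to right, each is a 1,3-dipolar cycloaddition of an azide to an alkene.

Both reactions use the same alkene and the same three-nitrogen chain. The alkene is a carbon-carbon double bond between C3 and C4: C3 carries two cyano groups, and C4 is a plain methylene end with two hydrogens. The azide is a chain of nitrogens drawn in the order N6, N8, N7, with N8 in the middle bearing a formal plus charge and N7 at the free end bearing a formal minus charge. Two bonds form in each reaction: N6-C4 and N7-C3. No bond breaks as drawn, and C4-C3 drops to a single bond. Each product is a five-membered ring of two carbons and three nitrogens in a row, and it has no formal charges. The drawn ring has a double bond between N7 and N8 and a single bond between N8 and N6, and both cyano groups remain on C3. One group differs between the reactions, and it sits directly on N6, an atom that gains a bond. In the 3-chlorophenyl member, N6 carries a benzene ring through one ring carbon, with a chlorine at the meta position of that ring. In the trimethylsilyl member, N6 carries a silicon atom bearing three methyl groups. In both products this group remains on N6, outside the five-membered ring.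

Electronic energy and the gas phase apply to every barrier here; two barriers that lie 1.0 kcal/mol or less apart count as too close to call; one set of geometries, from B3LYP-D3(BJ)/def2-SVP, serves both levels; a barrier means, for both members, the height above the separated molecules.

At M06-2X/def2-TZVP the barrier is 18.0 kcal/mol for the 3-chlorophenyl member and 16.7 kcal/mol for the trimethylsilyl member: the trimethylsilyl member has the lower barrier, by 1.3 kcal/mol.

The barriers at ωB97M-V/def2-TZVP are 16.0 kcal/mol for the 3-chlorophenyl member and 15.1 kcal/mol for the trimethylsilyl member, a gap of 0.9 kcal/mol: too close to call.

The barriers move by -2.0 kcal/mol for the 3-chlorophenyl member and by -1.6 kcal/mol for the trimethylsilyl member between M06-2X/def2-TZVP and ωB97M-V/def2-TZVP; the trimethylsilyl member's barrier less the 3-chlorophenyl member's makes a gap of -1.3 kcal/mol before the change and of -0.9 kcal/mol after, a move of 0.4 kcal/mol.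

Across 490 counted pairs of 505 reactions in this class, the sizes of the moves have these medians: 2.3 kcal/mol for a barrier, 0.2 kcal/mol for a gap; for eight of ten gaps the move is 0.4 kcal/mol or less; counted over the 271 pairs whose gap is called at M06-2X/def2-TZVP: the same order at ωB97M-V/def2-TZVP in 256, the other order in none, too close to call in 15; this pair is one of those counted.

If a further pair of this class is in question, the gap at M06-2X/def2-TZVP carries over to ωB97M-V/def2-TZVP as it is, within 0.4 kcal/mol in eight cases of ten; the barriers themselves move at least twice as far: 2.3 kcal/mol in the median against 0.2 kcal/mol; how true either level is lies outside these numbers.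

Here the gap moves by 0.4 kcal/mol, which is within the allowance of 0.4 kcal/mol; the pair's order, called at M06-2X/def2-TZVP, comes too close to call at ωB97M-V/def2-TZVP.

How often such an estimate holds was counted on some computed cases of the class; for further cases it may hold less often.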